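In the drawn reaction, `O=[C:5]=[CH:8]F.CC(C)(C)OC[CH:4]=[O:3]>>CC(C)(C)OC[C@H:4]1[C@H:8](F)[C:5](=O)[O:3]1`, a fluorine atom and a hydrogen atom sit on C8 of the ketene, and the neighbouring C5 bears a doubly bonded oxygen atom and no other group. In the aldehyde, C4 bears a hydrogen atom and the doubly bonded O3, and a methylene group links C4 to the ether oxygen of a tert-butoxy group. As drawn, from left to right, this step is a [2+2] cycloaddition of a ketene with a carbonyl compound to a beta-lactone.

The two molecules are fluoroketene and tert-butoxyacetaldehyde. Four atoms lie at the bonds that change: C5 and C8 of the ketene, and C4 and O3 of the aldehyde. Each molecule contributes one double bond to the change, C8-C5 in the ketene and C4-O3 in the aldehyde. Two bonds form, and they link the molecules at both ends of these double bonds. The new bond C8-C4 joins the fluorine-bearing carbon of the ketene to the carbonyl carbon of the aldehyde. The new bond C5-O3 joins the other ketene carbon to the carbonyl oxygen of the aldehyde. C8-C5 drops to a single bond, and C4-O3 drops to a single bond. No atom leaves, and the product contains every atom of both reactants. What is new in the product is a four-membered ring of C4, C8, C5 and O3, a cyclic ester. In this ring, C5 is the carbonyl carbon and keeps its doubly bonded oxygen atom, while O3 is the ring oxygen. C8 now bears fluorine and hydrogen between C5 and C4, and C4 bears hydrogen and the tert-butoxymethyl side chain. C4 and C8 are both drawn as stereocentres.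

In this class two molecules meet at the saddle point; level, geometries and harmonic frequencies: B3LYP-D3(BJ)/def2-SVP; ideal gases, 298.15 K, 1 atm each; barriers count from the separated molecules. A Gibbs free energy of activation adds to the electronic barrier the changes in zero-point energy, thermal enthalpy and, times minus the temperature, entropy. In electronic energy 7.3 kcal/mol, in free energy 20.8 kcal/mol: this reaction's correction comes to +13.5 kcal/mol. Two molecules become one unit at the saddle point, so free motion turns into vibration: the entropy term alone comes to +12.6 kcal/mol. 380 reactions of the class are counted: their median correction is +14.2 kcal/mol, and four of five run from +13.6 kcal/mol to +15.1 kcal/mol; here it lies under that range. A margin of 0.9 kcal/mol around the electronic barrier plus 14.2 kcal/mol took in at least four in five of these reactions: keep it for a further reaction. Here: 21.5 kcal/mol by the sum, 20.8 kcal/mol by the calculation: 0.7 kcal/mol apart, inside the margin; the margin is the longer of that range's two sides from the median, so a reaction beyond the end nearer the median can still lie inside it.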